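Read `C/[N:5]=[C:9](\c1ccco1)[O:3][c:8]1ccccc1>>C[N:5]([C:9](c1ccco1)=[O:3])[c:8]1ccccc1` from the left: N5 carries a methyl group, C9 carries a furan ring through the ring carbon next to the ring oxygen, and O3 carries a phenyl group through its ring carbon C8. N5 is joined to C9 by a double bond, and O3 is joined to C9 by a single bond. Neither side of the arrow shows a formal charge.

Which group changes its place? On the right the methyl group still stands on N5 and the furan ring still stands on C9, but the phenyl group now stands on N5. It has passed from O3 to N5, and C8 is its point of attachment on both sides.

Which bonds does that take at C8? C8-O3 breaks and C8-N5 forms. On each side of the arrow C8 has two ring carbons and one neighbour outside the ring.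

What happens between N5, C9 and O3? On the right N5 has three neighbours, the methyl carbon, C9 and C8, each held by a single bond, so C9-N5 drops to a single bond. O3 is bonded to C9 alone on the right, and O3-C9 rises to a double bond. C9 has the same three neighbours on both sides and carries one double bond on both sides, so the right-hand structure has a carbonyl group at C9 with the nitrogen beside it.

Do the rings take part as drawn? The phenyl ring keeps its six carbons and the furan ring its five ring atoms, and no bond inside either ring changes.

How high is the saddle point between these two structures?

Energies are electronic, at B3LYP-D3(BJ)/def2-SVP; the barrier is counted from the minimum at the reactant end of the path; each number in a solvent rests on single points at the gas-phase geometries and is set against the gas phase; 0.5 kcal/mol or less counts as about the same. In the calculation, the passage of the phenyl group from O3 to N5 has a barrier of 40.2 kcal/mol in the gas phase.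

In the conductor-like model acetonitrile lowers the barrier by 1.7 kcal/mol and toluene lowers it by 0.9 kcal/mol. In SMD acetonitrile lowers the barrier by 2.1 kcal/mol and toluene lowers it by 1.6 kcal/mol. Between the conductor-like model and SMD the barrier differs most for toluene: by 0.7 kcal/mol, SMD's being the lower.

By charge is meant the IAO charge. The labelled atoms are the phenyl ring carbon C8, the oxygen O3, the carbon C9 that bears the furan ring, and the nitrogen N5 that bears the methyl group; at them C8-N5 forms, C8-O3 breaks, O3-C9 rises to a double bond and C9-N5 drops to a single bond. The labelled atoms bear about as much charge, whatever its sign, at the transition state as at the reactant end of the path. Take 100 steps computed alike whose labelled atoms bear about as much charge, signs aside, at the transition state: acetonitrile in the conductor-like model lowers the barrier in 46 of them, leaves it about the same in 36 and raises it in 18; this step is among the 46 with the lower barrier; in SMD acetonitrile lowers this step's barrier.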